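A: Start with what is drawn. The reactant is `C=[N:8][CH:2](N)/[C:5](N)=[N:9]\C`. C2 carries an amino group, a hydrogen and N8, and N8 is the nitrogen of a methylene imine. Next to C2 sits C5, which bears a second amino group and a double bond to N9. N9 carries a methyl group.

B: And the product?

A: `C=[N:8][C:5]1(N)[N:9](C)[CH:2]1N`. C2, C5 and N9 now make a three-membered ring, and N8 with its methylene group stands on C5.

B: So which bonds have to change?

A: C2-N8 breaks. C5-N8 forms. C2-N9 forms and closes the small ring. C5-N9 drops to a single bond. The reacting atoms C2, C5, N8 and N9 form a ring of four atoms at the transition state.

B: What would one say from the structures alone?

A: A forecaster pictured a displacement and then a capture. It reasoned that the lone pair on N9 would attack C2 while N8 departs. The amino group on C2 should help by steadying positive charge there. It thought that C5 would then be strongly electrophilic, so that the freed N8 would swing onto it afterwards. The forecaster therefore expected C2-N8 to change before C5-N8. It expected that unevenness to give a path in two stages.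

B: And the position of the transition state, and its height?

A: The forecaster reasoned that the product should lie well above the reactant, since a small ring is made and a conjugated unit is given up. The transition state should then be late. The forecaster judged that expelling a poor leaving group while closing the ring should be costly, and it guessed the barrier on those grounds.

B: Then walk the path. Conventions before anything else.

A: Two of them: barriers are counted from the minimum at the reactant end of the path; unless something else is named they are given in electronic energy, in the gas phase, at B3LYP-D3(BJ)/def2-SVP. Also, by bond order is meant the Wiberg bond order in the IAO basis.

B: Where do the three changing contacts stand at the start of the stretch?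

A: Look at N8 and its two carbon neighbours, and at the gap across to N9: at 1% of the stretch of the path in which the bonds change the electronic energy at B3LYP-D3(BJ)/def2-SVP in the gas phase is 18.1 kcal/mol above the minimum at the reactant end of the path, with C5-N8 at 2.22 Å (bond order 0.04), C2-N9 at 2.48 Å (0.04), C2-N8 at 1.63 Å (0.84).

B: Next I want the middle of the stretch, with the same three distances.

A: There, at 50% of that stretch the energy is 66.9 kcal/mol, with C5-N8 at 1.60 Å (bond order 0.74), C2-N9 at 2.45 Å (0.16), C2-N8 at 2.37 Å (0.09).

B: Where does the top sit relative to that point?

A: Close by: the transition state lies at 46% of the stretch of the path in which the bonds change.

B: How high is it?

A: The climb comes out as a barrier of 68.6 kcal/mol in electronic energy above the minimum at the reactant end of the path at B3LYP-D3(BJ)/def2-SVP in the gas phase. On the same geometries the second method yields a barrier of 72.3 kcal/mol in electronic energy above the minimum at the reactant end of the path at ωB97M-V/def2-TZVP//B3LYP-D3(BJ)/def2-SVP in the gas phase.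

B: Against the blind number?

A: The blind forecast of 45.0 kcal/mol for the barrier in electronic energy above the minimum at the reactant end of the path at B3LYP-D3(BJ)/def2-SVP in the gas phase lies 23.6 kcal/mol under the calculated value.

B: Do the bonds go at once or in sequence?

A: For the ring closure there is a clear statement: along the path C2-N9 lags behind C5-N8. Likewise, along the path C2-N8 changes before C2-N9. So the forecast that N9 would attack C2 while N8 departs, and before N8 bonds to C5, does not hold.

B: And the pair of bonds at N8?

A: On that pair, the blind forecast that C2-N8 would change before C5-N8 along the path has the numbers leaning in its favour: they put C2-N8 ahead, though not by enough on every measure for a firm call.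

B: The location of the saddle point?

A: The forecast that the transition state would be late does not hold: judged by how far the bond changes have come, the transition state is central.

B: That leaves the profile as a whole.

A: As to its shape, the forecast that the path would run in two stages does not hold: the path runs in one stage.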